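Look at what sits on the reacting atoms in `[CH4:2].C[C@H](O)/[CH:7]=[NH+:5]\[CH-:4]C>>CC(O)[CH2:7][NH:5][CH:4](C)[CH3:2]`: C2 is the carbon of methane, C4 carries a methyl group, and C7 has a neighbouring carbon with a methyl group and a hydroxyl group.

A carbon-carbon bond forms, a carbon-hydrogen bond forms, a carbon-hydrogen bond breaks and a carbon-nitrogen double bond becomes a single bond: this pattern the step shares with the other members of its class, steps that start from two molecules, all from a public data set, all recomputed at one level. The class takes in which changing bonds share an atom and leaves out all else in a structure; in size the members go up to 10 non-hydrogen atoms.

What do you have on the left? One molecule is methane, whose carbon C2 bears only hydrogens, H2 among them. The other is an open chain through C4, N5 and C7. C4 has a negative formal charge and bears a hydrogen beside its methyl group. N5 has a positive formal charge, bears a hydrogen, and is joined to C7 by the double bond of the drawing. C7 bears one hydrogen, and the carbon next to it holds a hydroxyl group, a methyl group and a hydrogen. Which bonds must change between the two molecules? C2-H2 breaks, C4-C2 forms and C7-H2 forms: methane is split across the ends of the chain, with its methyl group on C4 and the former H2 on C7. What is new in the product? C4 bears two methyl groups and is the centre of an isopropyl group on N5; C7 is a methylene carbon; and N5 is a neutral amine nitrogen with a hydrogen and single bonds to C4 and C7, the formal charges gone.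

B3LYP-D3(BJ)/def2-SVP for energies, geometries and harmonic frequencies alike, ideal gases at 298.15 K and 1 atm each; in this class two molecules meet at the saddle point, and barriers count from the separated molecules. To the electronic barrier are added the changes in zero-point energy and thermal enthalpy and the entropy term, which is minus the temperature times the change in entropy. This step has an electronic barrier of 30.7 kcal/mol; in free energy it stands at 39.9 kcal/mol: a correction of +9.2 kcal/mol. +10.6 kcal/mol is the entropy term by itself: where two molecules moved and turned freely, one unit does so at the saddle point, and the rest has become vibration. The class is counted over 64 steps: their median correction is +9.7 kcal/mol, and four in five of them fall between +8.0 kcal/mol and +11.4 kcal/mol; the step told here lies inside that range. On a further step of the class add 9.7 kcal/mol to the electronic barrier and keep a margin of 1.7 kcal/mol: that held in at least four of five counted steps. 30.7 kcal/mol plus 9.7 kcal/mol makes 40.4 kcal/mol; computed: 39.9 kcal/mol; the gap, 0.5 kcal/mol, lies inside the margin.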